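`[CH2:2]=[CH:3][CH:8]=[CH2:4].C/[N:6]=[CH:5]/c1cccc(F)c1`

In the drawn structures N6 carries a methyl group and C5 carries a fluorophenyl ring and one hydrogen. C2 and C4 are the methylene ends of the butadiene chain, with only hydrogen on them. The step as drawn is `[CH2:2]=[CH:3][CH:8]=[CH2:4].C/[N:6]=[CH:5]/c1cccc(F)c1>>C[N:6]1[CH2:4][CH:8]=[CH:3][CH2:2][C@@H:5]1c1cccc(F)c1`.

The step drawn here, read from left to right, is a hetero-Diels-Alder reaction of a diene with a heterodienophile.

Which bonds change? C2-C5 and C4-N6 are the new bonds, and they close a ring of six atoms. C5-N6 drops to a single bond, C2-C3 and C8-C4 drop to single bonds, and C3-C8 rises to a double bond.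

How high should the climb be? The forecaster reasoned that the imine was a poor partner for the diene, since its nitrogen carried only a methyl group and no acid or metal was present. It expected a barrier above that of the simplest addition of a diene to an alkene.

How far down should the step go? The forecaster reasoned that trading two pi bonds for two sigma bonds would be strongly downhill. It expected a clearly exothermic step that would stay short of the all-carbon parent, because the carbon-nitrogen pi bond given up was relatively strong.

What does the calculation say of the climb? For all that follows, the level is ωB97M-V/def2-TZVP//B3LYP-D3(BJ)/def2-SVP in the gas phase, the energies are given in electronic energy and a barrier is counted from the separated molecules, unless something else is named. The transition state computed for this step is the endo one; the exo one lies lower in energy. The bare saddle point stands as a 25.6 kcal/mol barrier in electronic energy above the separated molecules at ωB97M-V/def2-TZVP//B3LYP-D3(BJ)/def2-SVP in the gas phase. The blind forecast of 27.0 kcal/mol for the barrier in electronic energy above the separated molecules at ωB97M-V/def2-TZVP//B3LYP-D3(BJ)/def2-SVP in the gas phase was 1.4 kcal/mol too high, which counts as a hit.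

What happens when the vibrations enter? Zero-point energy brings a 27.5 kcal/mol barrier in electronic energy with zero-point energy above the separated molecules at ωB97M-V/def2-TZVP//B3LYP-D3(BJ)/def2-SVP in the gas phase.

What of the heat content? The enthalpy of activation is the heat content of the saddle point minus that of the separated molecules, with zero-point and thermal vibrational energy counted in. The calculation arrives at a 26.5 kcal/mol barrier in enthalpy above the separated molecules at ωB97M-V/def2-TZVP//B3LYP-D3(BJ)/def2-SVP in the gas phase. Set beside the bare value, at B3LYP-D3(BJ)/def2-SVP in the gas phase, enthalpy in place of electronic energy moves the barrier, counted from the separated molecules, by 0.9 kcal/mol: the two values count as about the same.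

And the free energy? The harmonic treatment gives a 40.6 kcal/mol barrier in free energy (harmonic, 1 atm) above the separated molecules at ωB97M-V/def2-TZVP//B3LYP-D3(BJ)/def2-SVP in the gas phase. Treating the low modes after Grimme gives a 41.1 kcal/mol barrier in free energy (low modes after Grimme, 1 atm) above the separated molecules at ωB97M-V/def2-TZVP//B3LYP-D3(BJ)/def2-SVP in the gas phase.

What does the standard state do? The other standard state leaves a 38.7 kcal/mol barrier in free energy (harmonic, 1 M) above the separated molecules at ωB97M-V/def2-TZVP//B3LYP-D3(BJ)/def2-SVP in the gas phase beside a 39.2 kcal/mol barrier in free energy (low modes after Grimme, 1 M) above the separated molecules at ωB97M-V/def2-TZVP//B3LYP-D3(BJ)/def2-SVP in the gas phase.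

Where does the step lead? The separate molecules show a -32.0 kcal/mol reaction energy in electronic energy between the separate, relaxed molecules of the two sides at ωB97M-V/def2-TZVP//B3LYP-D3(BJ)/def2-SVP in the gas phase. The blind forecast of -30.0 kcal/mol for the reaction energy in electronic energy between the separate, relaxed molecules of the two sides at ωB97M-V/def2-TZVP//B3LYP-D3(BJ)/def2-SVP in the gas phase was 2.0 kcal/mol too high, which counts as a hit. The path has a -28.2 kcal/mol reaction energy in electronic energy between the minima at the two ends of the path at ωB97M-V/def2-TZVP//B3LYP-D3(BJ)/def2-SVP in the gas phase. The geometry method yields a -26.0 kcal/mol reaction energy in electronic energy between the minima at the two ends of the path at B3LYP-D3(BJ)/def2-SVP in the gas phase.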